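Which bonds have to be made and broken in `C[S:9](C)=O.COc1ccc([C:3](=[O:7])[O:4][OH:8])cc1>>C[S:9](C)(=O)=[O:8].COc1ccc([C:3]([OH:7])=[O:4])cc1`? S9-O8 and H8-O7 are the two bonds that form, and O8-H8 and O8-O4 are the two that break.

The step drawn here, read from left to right, is an oxidation of a sulfoxide to a sulfone by a peracid.

What are the two molecules that react? One is dimethyl sulfoxide, `CS(C)=O`. The other is the peracid `COc1ccc(C(=O)OO)cc1`, in which a peroxy acid group and a methoxy group stand opposite each other on a benzene ring.

What does each reacting atom bear as drawn? S9 carries two methyl groups and one oxygen atom joined by a double bond; that oxygen has no label and none of its bonds is on the list of changes. C3 is joined to a carbon of the benzene ring, to O7 by a double bond and to O4 by a single bond. O4 stands between C3 and O8. O8 stands between O4 and H8, and H8 is the acid hydrogen of the peroxy group. O7 is bonded to C3 alone.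

What becomes of O8? On the left it is held by O4 and H8. On the right it is held by S9 alone. O8-O4 breaks, O8-H8 breaks and S9-O8 forms, which gives `C[S:9](C)(=O)=[O:8]`, dimethyl sulfone, where S9 bears two oxygen atoms and the same two methyl groups.

What becomes of H8? It passes from one oxygen of the peracid to another: O8-H8 breaks and H8-O7 forms, so that O7 now carries the hydrogen.

What becomes of the two oxygen atoms on C3? They exchange their roles. C3-O7 drops to a single bond. O4-C3 rises to a double bond. The product is the carboxylic acid `COc1ccc([C:3]([OH:7])=[O:4])cc1`, whose carbonyl oxygen is O4 and whose hydroxyl oxygen is O7.

Which groups come through unchanged? The two methyl groups and the unlabelled oxygen on the sulfur stay as drawn, and so do the benzene ring and the methoxy group on the acid.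

Counted from the complex of the two partners, the energies are electronic, at B3LYP-D3(BJ)/def2-SVP in the gas phase; how far a bond has come is measured by the share made of its change in Wiberg bond order from end to end of the path. 13.8 kcal/mol up to the saddle point, -66.8 kcal/mol from end to end of the path. At the saddle point S9-O8 measures 2.09 Å (bond order 0.35), H8-O7 measures 1.63 Å (bond order 0.15), O8-H8 measures 1.01 Å (bond order 0.71) and O8-O4 measures 1.80 Å (bond order 0.51). 25%: so far, on the mean, the four forming and breaking bonds have come at the saddle point; over 47 steps of the class, computed alike, the median is 24%, and the middle eight tenths run from 21% to 26%: this step lies at the upper edge of that span, within a point of its end. Of these steps the half with a reaction energy of -64.1 kcal/mol or under has its saddle points at a median of 23%, the other half at 25%: 2 points apart, the more downhill half the less far along, but step by step the tie is weak (a correlation of +0.46 between reaction energy and progress; under +0.50): in this class the two halves do not part clearly; this step is of the more downhill half. The 167 classes computed alike, cut in three by their median reaction energies: in the most downhill third (-107.9 kcal/mol to -35.0 kcal/mol) the classes' saddle points lie at a median of 26%, in the middle third at 39%, in the third at the uphill end (-7.8 kcal/mol to +38.4 kcal/mol) at 51%; this step's class, at -64.1 kcal/mol, is of the first third; for related steps textbooks know this direction, the more downhill the earlier the saddle point, as the Hammond postulate. Within 3 points of the median of this step's class: there lie eight of ten or more of its steps, and so much a next step of the class has to allow for. The def2-SVP basis is too small for the bonds of oxidised sulfur. B3LYP-D3(BJ)/def2-SVP puts this step's reaction energy too high: on the same geometries ωB97M-V/def2-TZVP gives -81.1 kcal/mol. At ωB97M-V/def2-TZVP the median reaction energy for this step's class would be about -78 kcal/mol in place of -64.1 kcal/mol.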